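The forecaster could see the two structures, the bonds that change, the level, the medium and what was asked; it saw no number of the calculation. The reaction in front of it was `C/[CH:4]=[CH:1]/[CH:9]=[CH2:8].C/[N:5]=[CH:3]/c1cccnc1>>C[C@@H:4]1[CH:1]=[CH:9][CH2:8][N:5](C)[C@@H:3]1c1cccnc1`. As drawn, from left to right, this step is a hetero-Diels-Alder reaction of a diene with a heterodienophile. Partner A is `[CH2:8]=[CH:9]/[CH:1]=[CH:4]/C`, which bears C1, C4, C8 and C9, and partner B is `C/[N:5]=[CH:3]/c1cccnc1`, which bears C3 and N5.

Read from the drawing, partner A is an open chain of four carbons in the order C4, C1, C9, C8, with a methyl group on C4 and a methylene end at C8. Its double bonds lie at C4-C1 and C9-C8. Partner B has a double bond between C3 and N5, with a methyl group on N5 and a pyridine ring on C3. In the product C4 is bonded to C3 and C8 to N5, and a six-membered ring closes through C4, C1, C9, C8, N5 and C3. Two bonds form, C4-C3 and C8-N5. C1-C9 rises to a double bond, C4-C1 drops to a single bond, C9-C8 drops to a single bond, and C3-N5 drops to a single bond. The methyl group and the pyridine ring end up on neighbouring ring atoms. The path followed is the endo one.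

The forecaster reasoned that the imine would be a poor partner. It reasoned that the methyl group on nitrogen was no electron-withdrawing group and that no acid would be there to activate the imine. The forecaster concluded that the electron demand between the partners would be weak, and it inferred its figure for the barrier from that. The pyridine ring on C3 was thought to withdraw some electron density and to add some conjugation at C3.

For the geometry, the forecaster reasoned that C3 would be the electrophilic carbon and the atom best able to accept electron density from the diene. It reasoned that the carbon-carbon bond should therefore be the more advanced of the two, with the contact at nitrogen trailing it. It expected the carbon-carbon contact to be the shorter of the two distances. The forecaster assumed that both distances would stay above the final bond lengths. It concluded that the transition state would stand centrally between reactant and product.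

From here on, the level is M06-2X/def2-TZVP//B3LYP-D3(BJ)/def2-SVP in the gas phase, the energies are given in free energy (harmonic, 1 M) and a barrier is counted from the separated molecules, unless something else is named. The step as drawn carries a reaction energy of -9.4 kcal/mol between the separate, relaxed molecules of the two sides, in free energy (harmonic, 1 M) at M06-2X/def2-TZVP//B3LYP-D3(BJ)/def2-SVP in the gas phase. A saddle point connects the two sides, with a single imaginary frequency of 488i cm-1. One figure for the climb to it is a barrier that comes to 18.5 kcal/mol above the separated molecules, in electronic energy at B3LYP-D3(BJ)/def2-SVP in the gas phase. Going from the gas phase to the SMD (solvation model based on density) continuum model of acetonitrile at B3LYP-D3(BJ)/def2-SVP, in electronic energy, moves the barrier, counted from the separated molecules, by 0.3 kcal/mol: the two values count as about the same. Going from the gas phase to the SMD (solvation model based on density) continuum model of toluene at B3LYP-D3(BJ)/def2-SVP, in electronic energy, moves the barrier, counted from the separated molecules, by 0.7 kcal/mol: the two values count as about the same. One set of structures, the saddle point and the minima on both sides as optimised at B3LYP-D3(BJ)/def2-SVP, gives a barrier in free energy (harmonic, 1 M) above the separated molecules in the gas phase of 32.1 kcal/mol at B3LYP-D3(BJ)/def2-SVP, 46.2 kcal/mol at B3LYP/6-31G(d), 36.4 kcal/mol at B3LYP-D3(BJ)/def2-TZVP, 35.5 kcal/mol at M06-2X/6-31G(d) and 38.0 kcal/mol at M06-2X/def2-TZVP. The blind forecast of 32.0 kcal/mol for the barrier in free energy (harmonic, 1 M) above the separated molecules at M06-2X/def2-TZVP//B3LYP-D3(BJ)/def2-SVP in the gas phase proved 6.0 kcal/mol too low.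

What does reaching the saddle point cost the molecules themselves? The electronic distortion energy of partner B at B3LYP-D3(BJ)/def2-SVP in the gas phase, 6.8 kcal/mol, is smaller than that of partner A, 25.4 kcal/mol. Set against this cost is an electronic interaction energy of -13.8 kcal/mol between the two distorted partners at the transition state at B3LYP-D3(BJ)/def2-SVP in the gas phase. The frontier orbitals come next. Partner A has the HOMO of partner A at -6.2 eV at B3LYP-D3(BJ)/def2-SVP and the LUMO of partner A at -0.8 eV at B3LYP-D3(BJ)/def2-SVP. Partner B has the HOMO of partner B at -7.0 eV at B3LYP-D3(BJ)/def2-SVP and the LUMO of partner B at -1.6 eV at B3LYP-D3(BJ)/def2-SVP. The gap from the HOMO of partner B to the LUMO of partner A at B3LYP-D3(BJ)/def2-SVP, 6.2 eV, is larger than the gap from the HOMO of partner A to the LUMO of partner B at B3LYP-D3(BJ)/def2-SVP, 4.5 eV.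

The question of geometry returns to the two new bonds. The saddle point has C4-C3 measuring 2.52 Å at the transition state, and the path closes with C4-C3 measuring 1.56 Å at the product end of the path. The blind forecast of 2.20 Å for C4-C3 at the transition state proved 0.32 Å too short. On the nitrogen side, the optimised structure has C8-N5 measuring 1.85 Å, and the finished ring shows C8-N5 measuring 1.46 Å at the product end of the path. The blind forecast of 2.38 Å for C8-N5 at the transition state proved 0.53 Å too long.

The charges are IAO charges and the bond orders are of Wiberg's kind, in the IAO basis, at B3LYP-D3(BJ)/def2-SVP. How far have the two new bonds come at the saddle point? They have a bond order of 0.22 for C4-C3 at the transition state and a bond order of 0.57 for C8-N5. Within the chain of partner A the same structure has a bond order of 1.52 for C4-C1, a bond order of 1.39 for C1-C9 and a bond order of 1.34 for C9-C8. The double bond of partner B has a bond order of 1.46 for C3-N5. The imaginary mode can be read for the same two bonds. Of the stretching of the two forming bonds in the imaginary mode, C8-N5 makes up 86%. Along the path the bonds change in one stage, and along the path C4-C3 lags behind C8-N5. On a common scale, C4-C3 has covered 23% of the way to its product bond order at the transition state, and C8-N5 has covered 56% of the way to its product bond order. The blind forecast that the carbon-carbon bond would be the more advanced and the shorter of the two does not hold. On average the two forming bonds stand at 40% of their change in bond order. As for the place of the saddle point on the path, the blind forecast that the transition state would be central does not hold: the transition state is early.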